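Where between reactant and product does the transition state of `C1CC1[N+:2]([CH-:3][CH:7]=[CH2:6])=[CH2:5]>>C1CC1[N:2]1[CH:3]=[CH:7][CH2:6][CH2:5]1` lie? In the open-chain reactant, N2 bears the formal positive charge and three groups: the cyclopropyl group, C3 by a single bond and the methylene carbon C5 by a double bond. C3 bears the formal negative charge and carries the vinyl group, whose inner carbon is C7 and whose terminal methylene carbon is C6. The step drawn here, read from left to right, is a 1,5-electrocyclisation of a C-vinyl azomethine ylide. The product has a five-membered ring with one carbon-carbon double bond, and the cyclopropyl group stays on the ring nitrogen. As drawn, C5-C6 forms and is the only new bond, while C3-C7 rises to a double bond. N2-C5 and C7-C6 each drop to a single bond. How far has C5-C6 come at the transition state, and where do the neighbouring ring bonds stand? What happens to the charge on the two carbons that meet?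

By bond order is meant the Wiberg bond order in the IAO basis, by charge the IAO charge, at B3LYP-D3(BJ)/def2-SVP. The optimised saddle point shows a C5-C6 distance of 2.47 Å at the transition state, set against a C5-C6 distance of 1.54 Å at the product end of the path. C5-C6 has covered 32% of the way to its product bond order at the transition state; the structure there has C5-C6 with a bond order of 0.45. Elsewhere in the ring, the calculation places C3-C7 with a bond order of 1.51, N2-C5 with a bond order of 1.28 and C7-C6 with a bond order of 1.45. This is an early transition state, and the path has a single stage. For the carbons that meet, the charges begin with C5 with a charge of -0.33 e at the reactant end of the path and C6 with a charge of -0.36 e. The saddle point then has C5 with a charge of -0.27 e at the transition state and C6 with a charge of -0.34 e.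

How high is the climb to this structure, and where does the step end? Unless something else is named, an energy here is an electronic energy at ωB97M-V/def2-TZVP on geometries from B3LYP-D3(BJ)/def2-SVP in the gas phase, and a barrier is counted from the minimum at the reactant end of the path. The calculation gives a barrier of 9.3 kcal/mol in electronic energy above the minimum at the reactant end of the path at ωB97M-V/def2-TZVP//B3LYP-D3(BJ)/def2-SVP in the gas phase. Closure of the ring comes with a -45.8 kcal/mol reaction energy in electronic energy between the minima at the two ends of the path at ωB97M-V/def2-TZVP//B3LYP-D3(BJ)/def2-SVP in the gas phase.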